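Look at what sits on the reacting atoms in `COC(=O)[CH:5]=[N+:8]=[N-:6].C[C:4](C(=O)C(F)(F)F)=[CH2:3]>>COC(=O)[C@@H:5]1[N:8]=[N:6][C@:4](C)(C(=O)C(F)(F)F)[CH2:3]1`. In the diazo partner, C5 bears a hydrogen and the methyl ester group, and it is joined to N8, which is joined to the terminal N6. On the other partner, C4 bears a methyl group and the trifluoroacetyl group, while C3 is a bare methylene end.

As drawn, from left to right, this step is a 1,3-dipolar cycloaddition of a diazo compound to an alkene.

Which bonds must change? Two bonds form, C5-C3 and N6-C4, and you can see that C5, N8, N6, C4 and C3 make up the new ring of five atoms. C3-C4 drops to a single bond, and so does C5-N8.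

What would you anticipate from these structures alone? The forecaster reasoned that the ester group on C5 would weaken the dipole as a nucleophile. The forecaster argued that the trifluoroacetyl group would activate the alkene very strongly. Closing a bond at the disubstituted C4 should carry some cost, and the dipole would have to bend.

And the energy of the whole step? The forecaster reasoned that two pi bonds would be traded for two new sigma bonds in a five-membered ring. It reasoned that the diazo compound would start high in energy, so the step should be strongly exothermic. The lost conjugation of the diazo group with the ester and of the alkene with the ketone should cost a little, and the quaternary centre at C4 should add some cost.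

So what does the word barrier mean for you here? The setting, unless another is named: electronic energy, ωB97M-V/def2-TZVP//B3LYP-D3(BJ)/def2-SVP, the gas phase, with a barrier measured from the separated molecules.

The saddle point of this step has a 13.4 kcal/mol barrier above the separated molecules, in electronic energy at ωB97M-V/def2-TZVP//B3LYP-D3(BJ)/def2-SVP in the gas phase. Concerning the height of this climb, the blind forecast of 12.0 kcal/mol for the barrier in electronic energy above the separated molecules at ωB97M-V/def2-TZVP//B3LYP-D3(BJ)/def2-SVP in the gas phase came out 1.4 kcal/mol too low, which counts as a hit.

What happens when you keep the geometries and change the method? On the geometries optimised at B3LYP-D3(BJ)/def2-SVP, the saddle point's and those of the minima on both sides, the barrier in electronic energy above the separated molecules in the gas phase comes to 8.0 kcal/mol at B3LYP-D3(BJ)/def2-SVP, 12.2 kcal/mol at M06-2X/6-311+G(d,p), 15.4 kcal/mol at M06-2X/def2-TZVP, 11.2 kcal/mol at ωB97X-D/def2-SVP and 13.4 kcal/mol at ωB97M-V/def2-TZVP.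

Now take the geometry's own method as your reference. In electronic energy in the gas phase, the change from B3LYP-D3(BJ)/def2-SVP to ωB97X-D/def2-SVP//B3LYP-D3(BJ)/def2-SVP raises the barrier, counted from the separated molecules, by 3.2 kcal/mol. Next, in electronic energy in the gas phase, the change from B3LYP-D3(BJ)/def2-SVP to M06-2X/6-311+G(d,p)//B3LYP-D3(BJ)/def2-SVP raises the barrier, counted from the separated molecules, by 4.2 kcal/mol. Then, in electronic energy in the gas phase, the change from B3LYP-D3(BJ)/def2-SVP to M06-2X/def2-TZVP//B3LYP-D3(BJ)/def2-SVP raises the barrier, counted from the separated molecules, by 7.4 kcal/mol.

Where does the step lead?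

The path has a reaction energy that comes to -23.0 kcal/mol between the minima at the two ends of the path, in electronic energy at ωB97M-V/def2-TZVP//B3LYP-D3(BJ)/def2-SVP in the gas phase.

The same path shows a reaction energy that comes to -14.1 kcal/mol between the minima at the two ends of the path, in electronic energy at B3LYP-D3(BJ)/def2-SVP in the gas phase.

The two sides have a reaction energy that comes to -29.1 kcal/mol between the separate, relaxed molecules of the two sides, in electronic energy at ωB97M-V/def2-TZVP//B3LYP-D3(BJ)/def2-SVP in the gas phase.

The blind forecast of -35.0 kcal/mol for the reaction energy in electronic energy between the separate, relaxed molecules of the two sides at ωB97M-V/def2-TZVP//B3LYP-D3(BJ)/def2-SVP in the gas phase came out 5.9 kcal/mol too low.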